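Which bonds change in this step, and how high is its barrier?

Begin with the groups on the reacting atoms, and read them off the drawing: `C=C/[CH:3]=[N+:8](/C)[CH2-:6].C[Se][CH:9]=[CH2:1]>>C=C[C@H:3]1[N:8](C)[CH2:6][CH2:1][C@H:9]1[Se]C`. As drawn, from left to right, this step is a 1,3-dipolar cycloaddition of an azomethine ylide to an alkene. In the ylide `C=C/[CH:3]=[N+:8](/C)[CH2-:6]`, C3 bears one hydrogen and a vinyl group, whose carbon-carbon double bond is drawn on both sides of the arrow. C3 is joined by a double bond to N8, which holds the formal positive charge and a methyl group. The third neighbour of N8 is C6, a methylene end with the formal negative charge. The two formal charges stand on neighbouring atoms, N8 and C6, and the ylide is neutral overall. The two ends of this ylide are different: C3 bears the vinyl group, and C6 bears two hydrogens.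

In the alkene `C[Se][CH:9]=[CH2:1]`, C9 bears one hydrogen and a selenium atom, and that selenium carries a methyl group. C1 is a methylene end with no substituent. C9 and C1 are joined by a double bond.

Now pair the ends. C3 meets C9, and the new bond C3-C9 forms. C6 meets C1, and the new bond C6-C1 forms. C3-N8 drops to a single bond, and C9-C1 drops to a single bond. No atom leaves, and N8 and C6 carry no formal charge in the product.

The product `C=C[C@@H:3]1[C@H:9]([Se]C)[CH2:1][CH2:6][N:8]1C` holds a new saturated ring of five atoms, with N8 as its one nitrogen. On that ring, C3 bears the vinyl group and one hydrogen, C9 bears the selenium with its methyl group and one hydrogen, and N8 bears its methyl group. C3 and C9 are stereocentres as drawn.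

On geometries from B3LYP-D3(BJ)/def2-SVP throughout: electronic energies in the gas phase, with barriers from the complex of the two partners. The transition state computed for this step is the exo one. The two molecules first bind to a complex that lies 7.6 kcal/mol below them at B3LYP-D3(BJ)/def2-SVP; the saddle point lies above that complex and 1.5 kcal/mol below the separated molecules: hence the barriers here count from the complex. Keep basis-set superposition in mind: with a double-zeta basis, partners that sit close use each other's basis functions, so the complex and the saddle point both come out a few kcal/mol too low relative to the separated molecules. The barrier of this step: 6.1 kcal/mol at B3LYP-D3(BJ)/def2-SVP; 8.1 kcal/mol at B3LYP-D3(BJ)/def2-TZVP; the move, +2.0 kcal/mol. That move has a median of +1.4 kcal/mol in its class (308 steps computed alike) and runs from +0.8 kcal/mol to +1.9 kcal/mol in eight of ten: this step lies over the upper end of that span. For a next step of this class computed alike: add the class's median to the barrier at B3LYP-D3(BJ)/def2-SVP and allow for 0.6 kcal/mol: in eight of ten or more of these steps the sum lay that near the barrier at B3LYP-D3(BJ)/def2-TZVP. On this step itself 6.1 kcal/mol with the median added gives 7.5 kcal/mol, 0.6 kcal/mol from the 8.1 kcal/mol at B3LYP-D3(BJ)/def2-TZVP: within that allowance; the allowance is the longer of the span's two sides, so a step beyond the span's nearer end can still lie within the allowance; without the median added the miss is 2.0 kcal/mol; this step is one of the 308 steps counted.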